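I start with the drawing: `C[C:4]([O:7][C@@H:9](c1ccc([N+](=O)[O-])cc1)[CH:5]=[CH2:1])=[CH2:8]>>C[C:4](=[O:7])[CH2:8][CH2:1]/[CH:5]=[CH:9]/c1ccc([N+](=O)[O-])cc1`. C9 carries a phenyl ring with a para nitro group, and it also carries O7 and C5. C5 is bonded to the terminal methylene C1. C4 carries a methyl group, O7 and the methylene C8. So O7 links an allyl unit to a vinyl unit, and C1 and C8 are the two open ends.

As drawn, from left to right, this step is a Claisen-type [3,3]-sigmatropic rearrangement of an allyl vinyl or allyl aryl ether, sulfide or amine.

I commit to the bookkeeping. C8-C1 forms and O7-C9 breaks. C4-O7 rises to a double bond, and C9-C5 rises to a double bond. C8-C4 drops to a single bond, and C5-C1 drops to a single bond. The reacting atoms make a ring of six atoms at the transition state. Its shape is a boat.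

How high is the climb? The forecaster reasoned that the path would pass through no charged intermediate. The forecaster judged that the nitro-bearing ring would stabilise charge at C9 poorly. It expected the conjugated benzylic position to help somewhat. The forecaster argued that a boat should pay a penalty over a chair. The forecaster reasoned that a carbonyl and a carbon-carbon single bond would replace a carbon-oxygen single bond and a carbon-carbon double bond. Conjugation of the new double bond with the ring should pull further. The forecaster expected a step running downhill.

I need an energy now. Energies are given in electronic energy at ωB97M-V/def2-TZVP//B3LYP-D3(BJ)/def2-SVP in the gas phase and a barrier is counted from the reactant at its lowest located minimum, unless something else is named. The calculation gives a 33.8 kcal/mol barrier at ωB97M-V/def2-TZVP//B3LYP-D3(BJ)/def2-SVP in the gas phase, in electronic energy, above the reactant at its lowest located minimum. On the height of the climb, the blind forecast of 32.0 kcal/mol for the barrier in electronic energy above the reactant at its lowest located minimum at ωB97M-V/def2-TZVP//B3LYP-D3(BJ)/def2-SVP in the gas phase turned out 1.8 kcal/mol too low, which counts as a hit.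

That is one kind of energy, and I go through the others in turn. Next comes a 32.3 kcal/mol barrier at ωB97M-V/def2-TZVP//B3LYP-D3(BJ)/def2-SVP in the gas phase, in electronic energy with zero-point energy, above the reactant at its lowest located minimum. The enthalpy of activation is the heat content of the saddle point minus that of the reactant, with zero-point and thermal terms included. For that quantity I note a 32.1 kcal/mol barrier at ωB97M-V/def2-TZVP//B3LYP-D3(BJ)/def2-SVP in the gas phase, in enthalpy, above the reactant at its lowest located minimum. Free energy is next, and I write down a 32.5 kcal/mol barrier at ωB97M-V/def2-TZVP//B3LYP-D3(BJ)/def2-SVP in the gas phase, in free energy (harmonic, 1 atm), above the reactant at its lowest located minimum. Changing the standard state gives a 32.5 kcal/mol barrier at ωB97M-V/def2-TZVP//B3LYP-D3(BJ)/def2-SVP in the gas phase, in free energy (harmonic, 1 M), above the reactant at its lowest located minimum. With the low modes treated apart, I have a 32.5 kcal/mol barrier at ωB97M-V/def2-TZVP//B3LYP-D3(BJ)/def2-SVP in the gas phase, in free energy (low modes after Grimme, 1 atm), above the reactant at its lowest located minimum. Its partner at the other standard state is a 32.5 kcal/mol barrier at ωB97M-V/def2-TZVP//B3LYP-D3(BJ)/def2-SVP in the gas phase, in free energy (low modes after Grimme, 1 M), above the reactant at its lowest located minimum.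

Now the level of theory. One set of structures, the saddle point and the minima on both sides as optimised at B3LYP-D3(BJ)/def2-SVP, gives a barrier in electronic energy above the reactant at its lowest located minimum in the gas phase of 25.8 kcal/mol at B3LYP-D3(BJ)/def2-SVP, 26.5 kcal/mol at B3LYP/6-31G(d), 34.1 kcal/mol at M06-2X/6-311+G(d,p), 32.0 kcal/mol at ωB97X-D/6-311+G(d,p) and 33.8 kcal/mol at ωB97M-V/def2-TZVP. I take the shifts one at a time. First, in electronic energy in the gas phase, the change from B3LYP-D3(BJ)/def2-SVP to B3LYP/6-31G(d)//B3LYP-D3(BJ)/def2-SVP moves the barrier, counted from the reactant at its lowest located minimum, by 0.7 kcal/mol: the two values count as about the same. Next, in electronic energy in the gas phase, the change from B3LYP-D3(BJ)/def2-SVP to M06-2X/6-311+G(d,p)//B3LYP-D3(BJ)/def2-SVP raises the barrier, counted from the reactant at its lowest located minimum, by 8.3 kcal/mol. Then, in electronic energy in the gas phase, the change from B3LYP-D3(BJ)/def2-SVP to ωB97X-D/6-311+G(d,p)//B3LYP-D3(BJ)/def2-SVP raises the barrier, counted from the reactant at its lowest located minimum, by 6.2 kcal/mol.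

Last, I swap the medium. At B3LYP-D3(BJ)/def2-SVP, in electronic energy, a conductor-like polarizable continuum model of acetonitrile in place of the gas phase lowers the barrier, counted from the reactant at its lowest located minimum, by 1.8 kcal/mol, and at B3LYP-D3(BJ)/def2-SVP, in electronic energy, the SMD (solvation model based on density) continuum model of acetonitrile in place of the gas phase lowers the barrier, counted from the reactant at its lowest located minimum, by 1.8 kcal/mol. The other solvent comes next. At B3LYP-D3(BJ)/def2-SVP, in electronic energy, a conductor-like polarizable continuum model of toluene in place of the gas phase moves the barrier, counted from the reactant at its lowest located minimum, by 1.0 kcal/mol: the two values count as about the same, and at B3LYP-D3(BJ)/def2-SVP, in electronic energy, the SMD (solvation model based on density) continuum model of toluene in place of the gas phase lowers the barrier, counted from the reactant at its lowest located minimum, by 1.1 kcal/mol.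

Where the step leads is my last question. The blind forecast of -22.0 kcal/mol for the reaction energy in electronic energy between the reactant and the product, each at its lowest located minimum at ωB97M-V/def2-TZVP//B3LYP-D3(BJ)/def2-SVP in the gas phase turned out 0.7 kcal/mol too high, which counts as a hit. The step has a -22.7 kcal/mol reaction energy at ωB97M-V/def2-TZVP//B3LYP-D3(BJ)/def2-SVP in the gas phase, in electronic energy, between the reactant and the product, each at its lowest located minimum. The path shows a -23.2 kcal/mol reaction energy at ωB97M-V/def2-TZVP//B3LYP-D3(BJ)/def2-SVP in the gas phase, in electronic energy, between the minima at the two ends of the path. The same ends carry a -24.9 kcal/mol reaction energy at B3LYP-D3(BJ)/def2-SVP in the gas phase, in electronic energy, between the minima at the two ends of the path.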